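What the forecaster had in front of it was a drawing and a list. It could see the reactant `[O:8]=[C:9]1[CH2:1][CH:4]=[C:2](C2CCC2)[CH2:6]1`, a five-membered ring in which C9 carries the carbonyl oxygen O8 and is joined to the two methylene carbons C1 and C6. C2 and C4, linked by the ring double bond, complete the ring, and C2 bears a cyclobutyl group. It could also see the products, carbon monoxide `[C-:9]#[O+:8]` and the open diene `[CH2:1]=[CH:4][C:2](=[CH2:6])C1CCC1`, and the bonds that change: C1-C9 and C6-C9 break, C1-C4 and C2-C6 gain double-bond character, C9-O8 rises to a triple bond, and C4-C2 drops to a single bond. Nothing in that drawing gives an energy, a distance or any point between the two ends of the path, and none of the calculation's numbers was open to it.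

The forecaster reasoned that both bonds to C9 would break in one motion. It reasoned that two carbon-carbon single bonds would have to stretch before the forming diene and the departing carbon monoxide paid back much energy. The forecaster concluded that this cost would set the barrier, and it inferred its figure from that balance. The forecaster assumed that the cyclobutyl group on C2 would leave the mechanism unchanged, and it expected a small asymmetry between the two bonds. The forecaster argued that C6 would become part of the more substituted end of the diene, so C6-C9 should lag slightly behind C1-C9. Both bonds should still be stretched to a similar degree at the transition state. The forecaster judged that this transition state would lie at a central position between reactant and product.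

The calculation can now be taken up question by question, beginning with the energy. The energies of this step rest on one convention: barriers are counted from the minimum at the reactant end of the path; unless something else is named they are given in enthalpy, in the gas phase, at ωB97M-V/def2-TZVP//B3LYP-D3(BJ)/def2-SVP. In the calculation the overall conversion of the ring into carbon monoxide and the diene carries a 24.3 kcal/mol reaction energy in enthalpy between the minima at the two ends of the path at ωB97M-V/def2-TZVP//B3LYP-D3(BJ)/def2-SVP in the gas phase. The pass between the two ends of the path comes out as a 54.8 kcal/mol barrier in enthalpy above the minimum at the reactant end of the path at ωB97M-V/def2-TZVP//B3LYP-D3(BJ)/def2-SVP in the gas phase. The blind forecast of 49.0 kcal/mol for the barrier in enthalpy above the minimum at the reactant end of the path at ωB97M-V/def2-TZVP//B3LYP-D3(BJ)/def2-SVP in the gas phase came out 5.8 kcal/mol too low.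

The geometry starts from the ring itself, where the calculation has a C1-C9 distance of 1.54 Å at the reactant end of the path and a C6-C9 distance of 1.53 Å. The optimised saddle point has a C1-C9 distance of 2.15 Å at the transition state. The forecast of 2.15 Å for C1-C9 came out exactly right, which counts as a hit. On the other side of C9, the same structure has a C6-C9 distance of 2.11 Å. The forecast of 2.22 Å for C6-C9 came out 0.11 Å too long, which counts as a hit. C1-C9 at the transition state, 2.15 Å, is longer than C6-C9, 2.11 Å.

The bonding at this same point is the next matter. Here by bond order is meant the Wiberg bond order in the IAO basis, by charge the IAO charge, at B3LYP-D3(BJ)/def2-SVP. Across the two bonds to C9 the saddle point shows C1-C9 with a bond order of 0.39 at the transition state and C6-C9 with a bond order of 0.42. The carbons that end up in the diene show C1-C4 with a bond order of 1.44, C2-C6 with a bond order of 1.39 and C4-C2 with a bond order of 1.39. The unit leaving the ring shows C9-O8 with a bond order of 2.25.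

The charges on the three carbons at the breaking bonds can be set side by side, each atom in the reactant and at the saddle point. The calculation places 0.39 e on C9 at the reactant end of the path and 0.20 e on C9 at the transition state. For one methylene carbon it places -0.30 e on C1 at the reactant end of the path and -0.27 e on C1 at the transition state. Across C9 it has -0.31 e on C6 at the reactant end of the path and -0.28 e on C6 at the transition state.

The motion that carries the molecule over the pass can be read from the vibrations of the saddle point, which has a single imaginary frequency of 488i cm-1. Of the stretching of the two breaking bonds in the imaginary mode, C1-C9 makes up 49%.

How far the step has come at this point is the remaining question. C1-C9 has made 59% of its change in bond order at the transition state, and C6-C9 has made 57% of its change in bond order. On average the two breaking bonds stand at 58% of their change in bond order. Along the path C1-C9 and C6-C9 change together, and at the transition state, C1-C9 and C6-C9 are about equally far along. The path has a single stage. On where this saddle point stands along the path, the blind forecast that the transition state would be central holds: this is a central transition state.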